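What can be read off the drawings before any energy is known? The diene `[CH2:1]=[CH:3][C:2](=[CH2:6])Br` carries a bromine on C2, with C1 and C6 as its methylene ends. Its partner `[CH2:9]=[C:7](Cl)C=O` bears a chlorine and an aldehyde group on C7, next to the methylene C9. C1-C7 forms and C6-C9 forms, so a six-membered ring closes. C3-C2 rises to a double bond while C1-C3, C2-C6 and C7-C9 drop to single bonds, and the product is `O=C[C@@]1(Cl)CC=C(Br)CC1`.

How high would the climb be, judged from the structures alone? The forecaster reasoned that aldehyde and chlorine make the alkene ready to react, and that the bromine would hamper the diene only mildly. It reasoned that the bond to the fully substituted C7 should be the harder one and should push the barrier up somewhat. For the reaction energy the forecaster thought of two pi bonds traded for two sigma bonds, and it expected the halogens and the lost conjugation of the aldehyde to trim the release slightly.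

What has to be fixed before a number means anything? Here barriers are counted from the separated molecules; unless something else is named they are given in electronic energy, in the gas phase, at ωB97M-V/def2-TZVP//B3LYP-D3(BJ)/def2-SVP. On that footing the saddle point stands at a barrier of 15.5 kcal/mol in electronic energy above the separated molecules at ωB97M-V/def2-TZVP//B3LYP-D3(BJ)/def2-SVP in the gas phase. The blind forecast of 17.5 kcal/mol for the barrier in electronic energy above the separated molecules at ωB97M-V/def2-TZVP//B3LYP-D3(BJ)/def2-SVP in the gas phase came out 2.0 kcal/mol too high, which counts as a hit. Across the whole step the calculation finds a reaction energy of -49.8 kcal/mol in electronic energy between the separate, relaxed molecules of the two sides at ωB97M-V/def2-TZVP//B3LYP-D3(BJ)/def2-SVP in the gas phase. On the energy of reaction, the blind forecast of -38.0 kcal/mol for the reaction energy in electronic energy between the separate, relaxed molecules of the two sides at ωB97M-V/def2-TZVP//B3LYP-D3(BJ)/def2-SVP in the gas phase came out 11.8 kcal/mol too high.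

Which kind of energy is meant? With vibrations at rest included, the same saddle point has a barrier of 17.1 kcal/mol in electronic energy with zero-point energy above the separated molecules at ωB97M-V/def2-TZVP//B3LYP-D3(BJ)/def2-SVP in the gas phase. The enthalpy of activation is the difference in heat content between the transition state and the starting point, thermal energy included. It comes out as a barrier of 16.6 kcal/mol in enthalpy above the separated molecules at ωB97M-V/def2-TZVP//B3LYP-D3(BJ)/def2-SVP in the gas phase. The next kind brings a barrier of 30.0 kcal/mol in free energy (harmonic, 1 atm) above the separated molecules at ωB97M-V/def2-TZVP//B3LYP-D3(BJ)/def2-SVP in the gas phase. Treating the soft vibrations differently yields a barrier of 30.7 kcal/mol in free energy (low modes after Grimme, 1 atm) above the separated molecules at ωB97M-V/def2-TZVP//B3LYP-D3(BJ)/def2-SVP in the gas phase. What does the standard state do? At the other one the result is a barrier of 28.8 kcal/mol in free energy (low modes after Grimme, 1 M) above the separated molecules at ωB97M-V/def2-TZVP//B3LYP-D3(BJ)/def2-SVP in the gas phase.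

From where is the count taken? The two molecules can settle into a complex, and from there the computed climb is a barrier of 17.8 kcal/mol in electronic energy above the complex of the two partners at ωB97M-V/def2-TZVP//B3LYP-D3(BJ)/def2-SVP in the gas phase.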